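Notes on this step. The forecaster could see the structures, the bonds that change, the level, the medium and what was being asked; it could see no number from the calculation. The step as drawn: `C[C:9]([O:4][C@@H:7](Cc1ccccc1)[CH:1]=[CH2:6])=[NH:3]>>C[C:9](=[O:4])[NH:3][CH2:6]/[CH:1]=[CH:7]\Cc1ccccc1`. The step drawn here, read from left to right, is a [3,3]-sigmatropic rearrangement of an allylic imidate to an amide (the Overman type).

Reading the drawing: in the reactant, O4 joins C9 to C7. C7 is a stereocentre and carries the benzyl group and the vinyl unit, whose atoms are C1 and C6. N3 is the nitrogen of a carbon-nitrogen double bond to C9 and carries one hydrogen, and a methyl group stays on C9 throughout. Following the chain from N3 through C9, O4, C7 and C1 to C6 gives the reacting atoms, and a new bond between the two ends closes a ring of six atoms. N3-C6 forms and O4-C7 breaks. C9-O4 rises to a double bond and N3-C9 drops to a single bond. C7-C1 rises to a double bond and C1-C6 drops to a single bond. In the product, N3 is an amide nitrogen joined to the methylene C6, C7 is an alkene carbon, and the benzyl group hangs from C7 at the far end of a cis alkene.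

The forecaster reasoned that the new carbonyl and amide should be much stronger than the carbon-nitrogen double bond and imidate oxygen they replace. It expected a strongly exothermic step with a central transition state. The forecaster thought that the leaving oxygen should take on carbonyl character. It reasoned that the benzyl-bearing carbon C7 could support positive charge. From these two points it expected O4-C7 to be stretched well beyond a single bond at the saddle point. It expected the forming N3-C6 distance to be a bit longer than that. The forecaster reasoned that this unactivated imidate should react only on heating. It judged that the cis alkene of the product should force the benzyl group into a pseudoaxial place on the ring. It expected that placement to add to the barrier.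

Now the calculation. The path runs in one stage. At the saddle point the reacting atoms form a ring of six atoms, and that ring is a chair. How far have the two drawn bonds stretched or closed there? The breaking bond begins with O4-C7 at 1.45 Å at the reactant end of the path and reaches O4-C7 at 1.92 Å at the transition state. The forecast of 2.02 Å for O4-C7 is 0.10 Å longer than the calculated value and counts as a hit. Across the ring, the path carries the forming bond to N3-C6 at 1.45 Å at the product end of the path, and the saddle point has N3-C6 at 2.14 Å at the transition state. The forecast of 2.15 Å for N3-C6 is 0.01 Å longer than the calculated value and counts as a hit.

A note for later reading: the charges are IAO charges and the bond orders are of Wiberg's kind, in the IAO basis, at B3LYP-D3(BJ)/def2-SVP. What do the other four bonds of the ring look like at the saddle point? On the side with the heteroatoms the structure has a C9-O4 bond order of 1.34 at the transition state and an N3-C9 bond order of 1.55. On the all-carbon side it has a C7-C1 bond order of 1.34 and a C1-C6 bond order of 1.52. The two drawn bonds carry an N3-C6 bond order of 0.33 and an O4-C7 bond order of 0.41. As progress, N3-C6 has made 34% of its change in bond order, and O4-C7 has made 54% of its change in bond order. The two forming and breaking bonds have made 44% of their change in bond order on average. The blind forecast that the transition state would be central holds: the saddle point is central.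

The charges come in pairs, reactant beside saddle point. On the nitrogen the path runs from N3 with a charge of -0.51 e at the reactant end of the path to N3 with a charge of -0.46 e at the transition state. On the oxygen it runs from O4 with a charge of -0.35 e at the reactant end of the path to O4 with a charge of -0.46 e at the transition state. The alkene end runs from C6 with a charge of -0.28 e at the reactant end of the path to C6 with a charge of -0.15 e at the transition state.

That leaves the energies. Unless the sentence names something else, read every energy as electronic energy at ωB97M-V/def2-TZVP on geometries from B3LYP-D3(BJ)/def2-SVP in the gas phase and every barrier as measured from the reactant at its lowest located minimum. For the step as a whole the calculation has a reaction energy that comes to -14.8 kcal/mol in electronic energy between the reactant and the product, each at its lowest located minimum at ωB97M-V/def2-TZVP//B3LYP-D3(BJ)/def2-SVP in the gas phase. The climb to the saddle point comes out as a barrier of 44.0 kcal/mol in electronic energy above the reactant at its lowest located minimum at ωB97M-V/def2-TZVP//B3LYP-D3(BJ)/def2-SVP in the gas phase. The blind forecast of 31.0 kcal/mol for the barrier in electronic energy above the reactant at its lowest located minimum at ωB97M-V/def2-TZVP//B3LYP-D3(BJ)/def2-SVP in the gas phase lies 13.0 kcal/mol under the calculated value.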